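We start with the bonds to be made and broken in `C[C:2](=[CH2:7])[C-:6](c1cccnc1)[N+:5](C)=[CH2:3]>>C[C:2]1=[C:6](c2cccnc2)[N:5](C)[CH2:3][CH2:7]1`. C3-C7 forms. No bond breaks outright: N5-C3 drops to a single bond, C2-C7 drops to a single bond, and C6-C2 rises to a double bond. On the left, C6 carries the formal negative charge and the pyridine ring, N5 carries the formal positive charge and a methyl group, and C2 carries the other methyl group. On the right, the product has a five-membered ring of C2, C6, N5, C3 and C7. The step drawn here, read from left to right, is a 1,5-electrocyclisation of a C-vinyl azomethine ylide.

Two questions stand on the board. How high is the barrier to forming C3-C7, and how much does that number differ from one level of theory to the next? And what does the reaction energy come to at each level?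

The saddle point and the minima on both sides are optimised at B3LYP-D3(BJ)/def2-SVP, and every other level we take up is a single point on those geometries. The level is B3LYP-D3(BJ)/def2-SVP in the gas phase, the energies are given in electronic energy and a barrier is counted from the reactant at its lowest located minimum, unless something else is named. Forming C3-C7 faces an 11.5 kcal/mol barrier in electronic energy above the reactant at its lowest located minimum at B3LYP-D3(BJ)/def2-SVP in the gas phase. For the step as a whole, the calculation finds a reaction energy of -43.4 kcal/mol in electronic energy between the reactant and the product, each at its lowest located minimum at B3LYP-D3(BJ)/def2-SVP in the gas phase.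

Now we take the first single point, on the same basis set. This single point shows an 11.5 kcal/mol barrier in electronic energy above the reactant at its lowest located minimum at B3LYP/def2-SVP//B3LYP-D3(BJ)/def2-SVP in the gas phase. Beside it stands a reaction energy of -44.4 kcal/mol in electronic energy between the reactant and the product, each at its lowest located minimum at B3LYP/def2-SVP//B3LYP-D3(BJ)/def2-SVP in the gas phase. At B3LYP-D3(BJ)/def2-SVP, in electronic energy, the D3(BJ) dispersion term moves the barrier, counted from the reactant at its lowest located minimum, by 0.0 kcal/mol: the two values count as about the same.

Next we change the basis set alone. Here we have an 11.8 kcal/mol barrier in electronic energy above the reactant at its lowest located minimum at B3LYP-D3(BJ)/def2-TZVP//B3LYP-D3(BJ)/def2-SVP in the gas phase. The step as a whole comes to a reaction energy of -40.9 kcal/mol in electronic energy between the reactant and the product, each at its lowest located minimum at B3LYP-D3(BJ)/def2-TZVP//B3LYP-D3(BJ)/def2-SVP in the gas phase. In electronic energy in the gas phase, the change from B3LYP-D3(BJ)/def2-SVP to B3LYP-D3(BJ)/def2-TZVP//B3LYP-D3(BJ)/def2-SVP moves the barrier, counted from the reactant at its lowest located minimum, by 0.3 kcal/mol: the two values count as about the same.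

Then comes another functional on that basis set. With it we write down a 12.3 kcal/mol barrier in electronic energy above the reactant at its lowest located minimum at M06-2X/def2-TZVP//B3LYP-D3(BJ)/def2-SVP in the gas phase. Its companion is a reaction energy of -46.6 kcal/mol in electronic energy between the reactant and the product, each at its lowest located minimum at M06-2X/def2-TZVP//B3LYP-D3(BJ)/def2-SVP in the gas phase. In electronic energy in the gas phase, the change from B3LYP-D3(BJ)/def2-SVP to M06-2X/def2-TZVP//B3LYP-D3(BJ)/def2-SVP moves the barrier, counted from the reactant at its lowest located minimum, by 0.8 kcal/mol: the two values count as about the same.

We return to the basis set of the optimisation with a further functional. The computed values are a 10.7 kcal/mol barrier in electronic energy above the reactant at its lowest located minimum at PBE0-D3(BJ)/def2-SVP//B3LYP-D3(BJ)/def2-SVP in the gas phase and a reaction energy of -49.3 kcal/mol in electronic energy between the reactant and the product, each at its lowest located minimum at PBE0-D3(BJ)/def2-SVP//B3LYP-D3(BJ)/def2-SVP in the gas phase. In electronic energy in the gas phase, the change from B3LYP-D3(BJ)/def2-SVP to PBE0-D3(BJ)/def2-SVP//B3LYP-D3(BJ)/def2-SVP moves the barrier, counted from the reactant at its lowest located minimum, by 0.8 kcal/mol: the two values count as about the same.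

The last entry on our board brings a basis set of its own. For the saddle point we note a 10.9 kcal/mol barrier in electronic energy above the reactant at its lowest located minimum at ωB97X-D/6-311+G(d,p)//B3LYP-D3(BJ)/def2-SVP in the gas phase. For the product we note a reaction energy of -50.1 kcal/mol in electronic energy between the reactant and the product, each at its lowest located minimum at ωB97X-D/6-311+G(d,p)//B3LYP-D3(BJ)/def2-SVP in the gas phase. In electronic energy in the gas phase, the change from B3LYP-D3(BJ)/def2-SVP to ωB97X-D/6-311+G(d,p)//B3LYP-D3(BJ)/def2-SVP moves the barrier, counted from the reactant at its lowest located minimum, by 0.6 kcal/mol: the two values count as about the same.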